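`CC(C)(C)[N:9]=[N+:8]=[N-:1].C[C:3](C)=[CH2:7]`

Both reactions start from the same azide, `CC(C)(C)[N:9]=[N+:8]=[N-:1]`, and both join it to a partner that has a double bond between C3 and the methylene end C7, with one methyl group on C3. In both, two bonds form: N9, the nitrogen that carries the tert-butyl group, bonds to C3, and the terminal nitrogen N1 bonds to C7. C3-C7 and N8-N9 each drop to a single bond, and a ring of five atoms closes. For the methyl member the reaction is drawn as `CC(C)(C)[N:9]=[N+:8]=[N-:1].C[C:3](C)=[CH2:7]>>CC(C)(C)[N:9]1[N:8]=[N:1][CH2:7][C:3]1(C)C`.

The one change is the remaining group on C3. The methyl member has the partner `[CH2:7]=[C:3](C)C`, and the formyl member has `[CH2:7]=[C:3](C)C=O`. C3 gains a bond in the reaction, and the varied group stands directly on it; C7, the other reacting carbon, is one atom further off. What does this change do to the barrier? Does it reach both new bonds, or one of them? How evenly do the two bonds form in each member?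

For the energies, unless something else is named, barriers are counted from the separated molecules and given in electronic energy, in the gas phase, at ωB97M-V/def2-TZVP//B3LYP-D3(BJ)/def2-SVP. In the calculation, from the methyl member to the formyl member the barrier in electronic energy above the separated molecules at ωB97M-V/def2-TZVP//B3LYP-D3(BJ)/def2-SVP in the gas phase goes down by 3.5 kcal/mol, from 22.4 kcal/mol to 18.9 kcal/mol.

Now the transition states. In the formyl member the transition state is s-trans, with the oxygen of the carbonyl group on the side of its bond to C3 away from the double bond C3-C7. The bond orders are of Wiberg's kind, in the IAO basis, at B3LYP-D3(BJ)/def2-SVP. Within each member the two new bonds can be set side by side: N9-C3 at the transition state of the methyl member, 2.23 Å, is longer than N1-C7, 2.03 Å, and N1-C7 at the transition state of the formyl member, 1.96 Å, is shorter than N9-C3, 2.21 Å.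

The varied group stands on C3, and the bond closing at that atom is the place to begin when the members are compared. The two members are about the same in the N9-C3 distance and the mean share of their change in bond order that the two forming bonds have made, all at the transition state. The next bond to ask about is N1-C7, closing at the neighbouring carbon. N1-C7 at the transition state of the formyl member, 1.96 Å, is shorter than that bond at the transition state of the methyl member, 2.03 Å.

How evenly do the two bonds change? The optimised structures answer with a single measure: the synchronicity at the transition state of the methyl member, 0.84, is larger than that at the transition state of the formyl member, 0.78. And where on the path does the saddle point stand? Here the transition state is early in both members.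

The step ends in the ring `CC(C)(C)N1N=NCC1(C)C` or `CC(C)(C)N1N=NC[C@@]1(C)C=O`. The methyl member comes to a reaction energy of -25.7 kcal/mol in electronic energy between the separate, relaxed molecules of the two sides at ωB97M-V/def2-TZVP//B3LYP-D3(BJ)/def2-SVP in the gas phase for the methyl member. The formyl member comes to a reaction energy of -24.7 kcal/mol in electronic energy between the separate, relaxed molecules of the two sides at ωB97M-V/def2-TZVP//B3LYP-D3(BJ)/def2-SVP in the gas phase for the formyl member.

The pair also has barriers from the geometry optimisation, and there the barrier in electronic energy above the separated molecules at B3LYP-D3(BJ)/def2-SVP in the gas phase for the methyl member, 16.1 kcal/mol, is higher than that for the formyl member, 12.1 kcal/mol.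

Does the barrier go along with one of the distances at the transition state?

In this pair the lower barrier in electronic energy above the separated molecules at ωB97M-V/def2-TZVP//B3LYP-D3(BJ)/def2-SVP in the gas phase goes with the shorter N1-C7 distance at the transition state.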